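The bonds to be made and broken are named by the atom labels of `C1COC(/[C:8](=[CH:1]\COC[CH:7]=[CH2:4])[CH:9]=[CH2:6])O1>>C1COC([C:8]2=[CH:9][CH2:6][CH2:4][C@@H:7]3COC[C@H:1]32)O1`. The step drawn here, read from left to right, is an intramolecular Diels-Alder reaction.

The single reactant `[CH2:4]=[CH:7]COC/[CH:1]=[C:8](/[CH:9]=[CH2:6])C1OCCO1` carries both reacting units in one chain. The four carbons C1, C8, C9 and C6 make up the diene: C1 is double-bonded to C8, C8 is singly bonded to C9, and C9 is double-bonded to the terminal methylene C6. The alkene consists of C7 and the terminal methylene C4. A tether of three atoms joins the two units: a methylene on C1, an ether oxygen, and another methylene on C7. C8, an inner carbon of the diene, carries a dioxolane ring, bound through the ring carbon that stands between its two oxygens. C1, C9 and C7 each bear one hydrogen, and C6 and C4 bear two each.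

Two bonds form. C1-C7 joins the diene terminus that carries the tether to the alkene carbon that carries it too, and C6-C4 joins the two terminal methylenes. No bond breaks. C1-C8 drops to a single bond, C9-C6 drops to a single bond, and C7-C4 drops to a single bond, while C8-C9 rises to a double bond.

The product `[CH:9]1=[C:8](C2OCCO2)[C@@H:1]2COC[C@H:7]2[CH2:4][CH2:6]1` has two new rings that share C1-C7: a six-membered carbocycle and a five-membered ring containing the tether oxygen. The one carbon-carbon double bond lies in the six-membered ring, the dioxolane stays on C8, and C1 and C7 are now stereocentres.

Both barriers count from the reactant at its lowest located minimum, at B3LYP-D3(BJ)/def2-SVP in the gas phase, with geometries and harmonic frequencies of that level; in this class one molecule passes through the saddle point. The energy that vibrations keep at absolute zero, the zero-point energy, differs between starting point and saddle point: that difference is added. This reaction's barrier: 20.8 kcal/mol in electronic energy, 21.0 kcal/mol with zero-point energy; the correction is +0.2 kcal/mol. In the 338 reactions counted for this class the median correction is +0.8 kcal/mol, four in five from +0.4 kcal/mol to +1.1 kcal/mol. Among these reactions a correction of +0.8 kcal/mol brought the electronic barrier to the one with zero-point energy, within a margin of 0.4 kcal/mol, in at least four cases in five. This reaction's own sum, 21.6 kcal/mol, misses the computed 21.0 kcal/mol by 0.6 kcal/mol: outside the margin.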